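The cyclopropyl member: `[CH:4]#[CH:1].C1CC1O[BH:9]OC1CC1>>C1CC1O[B:9](OC1CC1)[CH:4]=[CH2:1]`

The cyclobutyl member: `[CH:4]#[CH:1].C1CC(O[BH:9]OC2CCC2)C1>>C1CC(O[B:9](OC2CCC2)[CH:4]=[CH2:1])C1`

Read from left to right, both reactions drawn here are of one class: each is a hydroboration of an alkyne by a free monomeric borane, boron and hydrogen adding to one side over four centres.

The single change between the two structures lies in the alkoxy groups on boron: the cyclopropyl member has a cyclopropyl group on each of its two oxygen atoms, and the cyclobutyl member has a cyclobutyl group in each of those places. A cyclopropyl group is a ring of three carbon atoms, a cyclobutyl group a ring of four, and each ring is joined to its oxygen through one ring carbon. Ethyne is the partner in both reactions: two carbon atoms, C1 and C4, joined by a triple bond, each with one hydrogen. The borane in each member is a dialkoxyborane, in which boron B9 holds two oxygen atoms and the hydrogen H9. In both members two bonds form and one breaks: C4-B9 forms, C1-H9 forms, and B9-H9 breaks. Each oxygen is bonded to B9, and the changed group stands on that oxygen, so the group lies two bonds from B9 and is part of no bond that forms or breaks. The products are vinylboronic esters: C4, bonded to B9, and C1, which holds the former H9, are joined by a double bond, and both alkoxy groups remain on boron.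

Gaps of 1.0 kcal/mol or less are left uncalled; a barrier means, for both members, the height above the separated molecules; the geometries come from B3LYP-D3(BJ)/def2-SVP for both levels; every barrier below is an electronic energy in the gas phase. The barriers at M06-2X/def2-TZVP are 31.9 kcal/mol for the cyclopropyl member and 34.7 kcal/mol for the cyclobutyl member: the cyclopropyl member has the lower one, by 2.8 kcal/mol. At ωB97M-V/def2-TZVP, the cyclopropyl member has a barrier of 31.6 kcal/mol and the cyclobutyl member one of 34.5 kcal/mol; the cyclopropyl member's is the lower by 2.9 kcal/mol. The change from M06-2X/def2-TZVP to ωB97M-V/def2-TZVP moves the cyclopropyl member's barrier by -0.3 kcal/mol and the cyclobutyl member's by -0.2 kcal/mol; taken as the cyclobutyl member's barrier less the cyclopropyl member's, the gap is +2.8 kcal/mol at M06-2X/def2-TZVP and +2.9 kcal/mol at ωB97M-V/def2-TZVP, a move of 0.1 kcal/mol. Over 44 counted pairs, made of 38 reactions of this class, a barrier's move has a median size of 0.3 kcal/mol, a gap's move one of 0.2 kcal/mol, and eight of ten gaps move by no more than 0.4 kcal/mol; of the 26 pairs whose gap is called at M06-2X/def2-TZVP, the order is kept at ωB97M-V/def2-TZVP by 23, turned round by none and too close to call for 3; this pair is among those counted. Where a further pair of the class comes in, the gap at ωB97M-V/def2-TZVP is estimated as the gap at M06-2X/def2-TZVP, plus or minus 0.4 kcal/mol in eight cases of ten; against a gap's 0.2 kcal/mol, a barrier's own median move is 0.3 kcal/mol: more, but not twice as much; the 0.4 kcal/mol comes from the spread of the gaps' moves and holds nothing of the error of either level. For this pair the gap's move is 0.1 kcal/mol: within the 0.4 kcal/mol of eight in ten; the pair's order holds: the cyclopropyl member has the lower barrier at M06-2X/def2-TZVP and at ωB97M-V/def2-TZVP.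

How often such an estimate holds was counted on some computed cases of the class; for further cases it may hold less often.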